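The first molecule, `C[N+:5](=[CH2:8])[N-:6]C(=O)C(F)(F)F`, has a methyl group on the central, positively charged nitrogen N5. One of its ends is the methylene carbon C8. The other is the negatively charged nitrogen N6, which bears a trifluoroacetyl group. The alkyne `C[C:3]#[C:7]C(F)(F)F` has a methyl group on C3 and a trifluoromethyl group on C7.

Which atoms can join? C8 and N6 are the two ends of the first molecule, C3 and C7 are the two carbons of the triple bond, and each end can meet either carbon. That gives a fork with two paths.

Path 1 is `C[N+:5](=[CH2:8])[N-:6]C(=O)C(F)(F)F.C[C:3]#[C:7]C(F)(F)F>>C[N:5]1[CH2:8][C:3](C)=[C:7](C(F)(F)F)[N:6]1C(=O)C(F)(F)F`. Here C8-C3 forms and N6-C7 forms, which puts the methyl-bearing carbon beside the methylene and the trifluoromethyl-bearing carbon on N6.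

Path 2 is `C[N+:5](=[CH2:8])[N-:6]C(=O)C(F)(F)F.C[C:3]#[C:7]C(F)(F)F>>C[N:5]1[CH2:8][C:7](C(F)(F)F)=[C:3](C)[N:6]1C(=O)C(F)(F)F`. Here C8-C7 forms and N6-C3 forms, and the methyl and trifluoromethyl groups change places on the ring. In both products C8-N5 drops to a single bond, N5 and N6 stay joined, and the two alkyne carbons are drawn with a double bond between them.

Which pairing would a forecast pick from the drawings alone? The forecaster reasoned that the trifluoroacetyl group would pull electron density out of N6. It reasoned, mistakenly, that C8 would then be the nucleophilic end, which in an azomethine imine such as this is the terminal nitrogen, N6. The forecaster thought that the trifluoromethyl group would polarise the alkyne, and that attack by a nucleophile should go to C3. On the forecaster's reasoning, path 1 would then match C8 with C3, while path 2 would be the mismatched pairing. The forecaster expected that path 1 would have the lower barrier, and it guessed at the size of the gap.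

The setting, unless another is named: electronic energy, ωB97M-V/def2-TZVP//B3LYP-D3(BJ)/def2-SVP, the gas phase, with a barrier measured from the separated molecules. On the two barriers, the blind forecast that path 1 would have the lower barrier does not hold: the barrier in electronic energy above the separated molecules at ωB97M-V/def2-TZVP//B3LYP-D3(BJ)/def2-SVP in the gas phase on path 2, 11.4 kcal/mol, is lower than that on path 1, 17.1 kcal/mol. The blind forecast of 2.5 kcal/mol for the gap by which path 1 would lie below the other, both barriers taken in electronic energy above the separated molecules at ωB97M-V/def2-TZVP//B3LYP-D3(BJ)/def2-SVP in the gas phase, came out 8.2 kcal/mol too large. Path 2 is favoured over path 1, of the paths computed, and the barrier in electronic energy above the separated molecules at ωB97M-V/def2-TZVP//B3LYP-D3(BJ)/def2-SVP in the gas phase of path 1 lies 5.7 kcal/mol above that of path 2.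

How far have the new bonds come at the two saddle points? The charges are IAO charges and the bond orders are of Wiberg's kind, in the IAO basis, at B3LYP-D3(BJ)/def2-SVP. For the two new bonds of the first product, C8-C3 stands at 33% of its change in bond order at the transition state of path 1, and N6-C7 stands at 22% of its change in bond order. For the two new bonds of the second product, C8-C7 stands at 24% of its change in bond order at the transition state of path 2, and N6-C3 stands at 18% of its change in bond order. The transition state is early in both paths.

Do the charges at the saddle points set the two paths apart? At the ends of the first molecule the answer is short: the two paths are about the same in the charge on C8 and the charge on N6, all at the transition state. The alkyne carbons carry -0.02 e on C3 at the transition state of path 1 and -0.08 e on C7. Across the fork stand -0.20 e on C7 at the transition state of path 2 and 0.09 e on C3.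

Two questions remain, one on a second pair of barriers and one on the products. For the barriers, the barrier in electronic energy above the separated molecules at B3LYP-D3(BJ)/def2-SVP in the gas phase on path 2, 6.1 kcal/mol, is lower than that on path 1, 10.9 kcal/mol. For the products, the reaction energy in electronic energy between the separate, relaxed molecules of the two sides at ωB97M-V/def2-TZVP//B3LYP-D3(BJ)/def2-SVP in the gas phase on path 2, -62.6 kcal/mol, is lower than that on path 1, -57.3 kcal/mol.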